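`C/[CH:7]=[CH:3]/[CH2:2][SiH:8](C)C>>C[C@@H:7]([CH:3]=[CH2:2])[SiH:8](C)C`

`C[SiH:8](C)[CH2:2]/[CH:3]=[CH:7]/c1cccc([N+](=O)[O-])c1>>C[SiH:8](C)[C@H:7](c1cccc([N+](=O)[O-])c1)[CH:3]=[CH2:2]`

As drawn, from left to right, either reaction is a 1,3-silyl shift of an allylsilane.

Both reactions share one reacting frame: a three-carbon allyl chain, C2, C3 and C7, with a silicon atom, Si8, attached at its methylene end, C2. Si8 carries two methyl groups and one hydrogen atom, and these substituents stay on silicon from reactant to product. In each reactant, C2 is joined by single bonds to Si8 and C3, while C3 and C7 are linked by a double bond drawn trans. The Si8-C2 bond breaks and the Si8-C7 bond forms, so silicon ends up on the opposite end of the allyl chain. In the same step, C3-C7 drops to a single bond and C2-C3 rises to a double bond. The one group that differs stands directly on C7, an atom that gains a bond to silicon. The methyl member has a methyl group there; the 3-nitrophenyl member has a benzene ring joined to C7 through one ring carbon, with a nitro group in the meta position of that ring. Each product has a vinyl group, made up of C3 and C2, attached to C7. C7 then carries four different substituents: hydrogen, the silyl group, the vinyl group and the group that varies. Each product is drawn as one enantiomer.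

A gap is called only where it is larger than 1.0 kcal/mol; the level B3LYP-D3(BJ)/def2-SVP and the gas phase apply to every barrier here; both kinds of energy rest on the geometries computed at B3LYP-D3(BJ)/def2-SVP, and the harmonic frequencies are computed there too; both members' barriers are counted from the reactant at its lowest located minimum; a zero-point-corrected energy holds the electronic energy and the zero-point energy of the harmonic vibrations.

For the methyl member the barrier in electronic energy is 51.4 kcal/mol, for the 3-nitrophenyl member it is 46.9 kcal/mol: the 3-nitrophenyl member has the lower barrier, by 4.5 kcal/mol.

In the zero-point-corrected energy one finds a barrier of 50.2 kcal/mol for the methyl member and of 45.9 kcal/mol for the 3-nitrophenyl member; the 3-nitrophenyl member's is the lower by 4.3 kcal/mol.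

Between electronic energy and the zero-point-corrected energy the two barriers move by -1.2 kcal/mol (the methyl member) and -1.0 kcal/mol (the 3-nitrophenyl member); with its sign, as the 3-nitrophenyl member's barrier less the methyl member's, the gap reads -4.5 kcal/mol and then -4.3 kcal/mol: a move of 0.2 kcal/mol.

Among 245 counted pairs that 186 reactions of the class form, the sizes of the moves have these medians: 1.0 kcal/mol for a barrier, 0.1 kcal/mol for a gap; for eight of ten gaps the move is 0.2 kcal/mol or less; where the gap is called in electronic energy, in 158 pairs, the order holds in the zero-point-corrected energy in 152, turns in none and is too close to call in 6; the count takes in this pair too.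

With a further pair of the class in view, the gap in the zero-point-corrected energy is estimated as the gap in electronic energy, plus or minus 0.2 kcal/mol in eight cases of ten; a barrier by itself moves by 1.0 kcal/mol in the median, at least twice as far as a gap (0.1 kcal/mol); none of these numbers says how accurate the harmonic treatment is.

For this pair the gap's move is 0.2 kcal/mol: within the 0.2 kcal/mol that covers eight cases of ten; the 3-nitrophenyl member has the lower barrier in electronic energy and in the zero-point-corrected energy alike: the order holds.

How often such an estimate holds was counted on some computed cases of the class; for further cases it may hold less often.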